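In `C[CH2:2][N:9](N)C[CH:5]=[O:3]>>C[CH2:2][O:3][CH:5]1C[N:9]1N`, which bonds have to be made and broken, and how far is the barrier of a step like this corrected?

A carbon-nitrogen bond forms, a carbon-oxygen bond forms, a carbon-nitrogen bond breaks and a carbon-oxygen double bond becomes a single bond: this step and the other members of its class, steps that start from one molecule, taken from two public data sets and computed anew, share this pattern of bonds. In the steps of one class the same bonds change and the same ones share an atom; the members have at most 9 non-hydrogen atoms.

Let us take the labelled atoms one at a time. N9-C5 forms, C2-O3 forms, C2-N9 breaks, and C5-O3 drops to a single bond. All four bonds lie among the same four atoms, and the reactant is one open-chain molecule with seven non-hydrogen atoms. Read along the chain from C2, the atoms run N9, a methylene carbon, C5, O3. N9 carries three groups: the ethyl group, whose methylene carbon is C2; an amino group, joined through a nitrogen-nitrogen bond; and the methylene group that leads on to C5. C2 bears a methyl group and two hydrogens. C5 is an aldehyde carbon, with one hydrogen and the double bond to O3, and O3 bears nothing else. At the saddle point the reacting atoms form a ring of four atoms. The product is new in two ways. It has a three-membered ring made of N9, C5 and the methylene carbon, and C5 now bears an ethoxy group, whose oxygen is O3. N9 keeps its place in that ring with the amino group on it.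

The two barriers told here count from the minimum at the reactant end of the path; in this class one molecule passes through the saddle point; all at B3LYP-D3(BJ)/def2-SVP in the gas phase, the geometries and harmonic frequencies too. A barrier with zero-point energy is the electronic barrier plus the change in the energy that vibrations retain at absolute zero. In electronic energy the barrier is 84.9 kcal/mol, with zero-point energy 82.5 kcal/mol: this step's correction comes to -2.4 kcal/mol. In the 104 steps counted for this class the median correction is -1.8 kcal/mol, four in five from -3.2 kcal/mol to -0.8 kcal/mol; this step's correction lies inside that range. On a further step of the class take 1.8 kcal/mol off the electronic barrier and keep a margin of 1.4 kcal/mol: that held in at least four of five counted steps. Tried on this step: 84.9 kcal/mol with 1.8 kcal/mol taken off comes to 83.1 kcal/mol; the calculation gives 82.5 kcal/mol: 0.6 kcal/mol off, inside the margin.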